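In `C/[N:5]=[CH:2]/[C:7](C1CC1)=[CH:9]\[O:8][SiH:6](C)C>>C[N:5](/[CH:2]=[C:7](/C1CC1)[CH:9]=[O:8])[SiH:6](C)C`, Si6 carries one hydrogen and two methyl groups and is bonded to O8, the oxygen of a silyl enol ether whose C9 bears one hydrogen. The step drawn here, read from left to right, is a 1,5-shift of a silyl group from oxygen to nitrogen. At the other end of the chain stands the imine nitrogen N5, which carries a methyl group and is doubly bonded to C2. C2 bears one hydrogen and is joined to C7, and C7 carries a cyclopropyl group and is doubly bonded to C9. The five atoms N5, C2, C7, C9 and O8 form the chain along which the silicon passes. N5-Si6 forms and O8-Si6 breaks. N5-C2 drops to a single bond and C2-C7 rises to a double bond. C7-C9 drops to a single bond and C9-O8 rises to a double bond. In the product `C[N:5](/[CH:2]=[C:7](\[CH:9]=[O:8])C1CC1)[SiH:6](C)C`, N5 bears three single bonds, to its methyl group, to C2 and to Si6, and C9 with O8 forms an aldehyde group on C7. Counted from the reactant at its lowest located minimum: electronic energies, gas phase, geometries from B3LYP-D3(BJ)/def2-SVP throughout. +2.3 kcal/mol: by so much this step's barrier moves from B3LYP-D3(BJ)/def2-SVP, 5.0 kcal/mol, to B3LYP-D3(BJ)/def2-TZVP, 7.3 kcal/mol. In its class, 64 steps computed alike, the same change comes to +1.1 kcal/mol in the median and to between +0.7 kcal/mol and +3.0 kcal/mol in eight of ten: this step lies inside that span. The class moves by +1.1 kcal/mol in the median, by less than its allowance; on a single step the median may help or not; for a next step of this class computed alike, add the class's median to its barrier at B3LYP-D3(BJ)/def2-SVP and allow 1.9 kcal/mol either way for the barrier at B3LYP-D3(BJ)/def2-TZVP: eight of ten or more of the counted steps lay inside. On this step itself the barrier at B3LYP-D3(BJ)/def2-SVP lies 2.3 kcal/mol from the one at B3LYP-D3(BJ)/def2-TZVP; the median added brings it to 6.1 kcal/mol, 1.2 kcal/mol away: within the allowance. This step is one of the 64 steps counted.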